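The problem as it is set concerns `Cc1cc[n:7]([CH3:6])[n:3]1>>Cc1cc[n:7][n:3]1[CH3:6]`, in which a methyl group changes its place between the two neighbouring ring nitrogens. How high is the barrier above the reactant, and what is the reaction energy? The convention in which the answer is wanted stands next.

Bond orders (Wiberg, IAO basis) and IAO charges are ours, at B3LYP-D3(BJ)/def2-SVP on the geometries of the data set of Grambow, Pattanaik and Green, as is any energy named at that level. The saddle point and the energies at ωB97X-D3/def2-TZVP are that set's own: electronic energies in the gas phase, each side as the set optimised it. The set checked that the motion of the imaginary mode fits the bonds that change, and it reports no path followed down from the saddle point.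

The solution begins with the drawn structures. In the reactant `Cc1cc[n:7]([CH3:6])[n:3]1` the methyl carbon C6 is bonded to N7, and N3, the ring neighbour of N7, bears no substituent. In the product `Cc1cc[n:7][n:3]1[CH3:6]` C6 is bonded to N3, the nitrogen beside the ring carbon that carries the other methyl group. Two bonds change: C6-N3 forms and C6-N7 breaks. N3 and N7 are bonded to each other, so the reacting atoms close a ring of three at the transition state.

What kind of saddle point would one foresee from this? The forecaster pictured the methyl carbon bridging the two nitrogens with only one orbital lobe to share between them. It reasoned that such a three-centre arrangement is electronically poor and that the ring would give up much of its stabilisation there. The forecaster thought that no neighbouring group could help, and it therefore expected a very high barrier. The forecaster judged the two nitrogens alike in electronic character, so it expected a nearly symmetric bridge with both partial bonds much stretched. The forming bond was expected to be marginally the longer one.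

For the geometry, the calculation gives lengths of 1.88 Å for C6-N3 and 1.87 Å for C6-N7 at the transition state, beside C6-N7 at 1.44 Å in the reactant. On the forming bond: the blind forecast of 1.96 Å for C6-N3 at the transition state is 0.08 Å longer than the calculated value and counts as a hit. On the breaking bond: the forecast of 1.91 Å for C6-N7 is 0.04 Å longer than the calculated value and counts as a hit. The bond orders complete this picture of the bridge: the calculation gives a C6-N3 bond order of 0.44 and a C6-N7 bond order of 0.44. The saddle point carries a single imaginary frequency of 810i cm-1.

The height remains to be asked. The calculation gives a 72.4 kcal/mol barrier above the reactant. On this energy: the blind forecast of 68.0 kcal/mol for the barrier lies 4.4 kcal/mol under the calculated value. For the way back the calculation gives a 72.3 kcal/mol reverse barrier above the product. The two sides are set against each other by a reaction energy that comes to 0.1 kcal/mol.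

The answer: a barrier of 72.4 kcal/mol above the reactant at ωB97X-D3/def2-TZVP; a reaction energy of 0.1 kcal/mol at ωB97X-D3/def2-TZVP.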